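`CO[C:10]1=[CH:8]C(=O)CCC1.FC(F)(F)[C:9](=[O:3])[O:7][OH:6]>>CO[C@@:10]12CCCC(=O)[C@@H:8]1[O:6]2.FC(F)(F)[C:9]([OH:3])=[O:7]`

`CO[C:10]1=[CH:8]C(=O)CCC1.C[C:9](=[O:3])[O:7][OH:6]>>CO[C@:10]12CCCC(=O)[C@H:8]1[O:6]2.C[C:9]([OH:3])=[O:7]`

One class holds both reactions shown: taken from left to right as drawn, either one is an epoxidation of an alkene by a peracid (the Prilezhaev reaction).

One group separates the two reactions: C9 bears a trifluoromethyl group in the trifluoromethyl member and a methyl group in the methyl member. The left-hand side of each reaction holds a cyclohexenone ring of six atoms, whose double bond joins C10, the carbon with the methoxy group, to C8, the neighbour of the ketone carbon. Beside it stands a peracid, in which C9 carries O3 as carbonyl oxygen and also the chain of O7, O6 and H6. The right-hand side holds an epoxide, in which O6 bridges C10 and C8 in a three-membered ring fused to the six-membered ring. Beside it stands a carboxylic acid, in which C9 carries O7 as carbonyl oxygen and O3 with the former H6 as hydroxyl group. In both members three bonds are new on the right-hand side: C10-O6, C8-O6 and H6-O3. Two are gone: O6-H6 and O6-O7. In addition, C10-C8 drops to a single bond, C9-O3 drops to a single bond, and O7-C9 rises to a double bond. On both sides the changed group is bonded directly to C9, an atom whose bonds to O3 and O7 change. On the left-hand side O6 and H6 stand further off from the group, along the chain through O7. On the right-hand side the group belongs to the carboxylic acid, a molecule separate from the epoxide.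

Which member has the lower, that is the more negative, reaction energy is said only for differences above 1.0 kcal/mol; neither the kind of energy nor the medium changes: each number is an electronic reaction energy in the gas phase; the four numbers rest on the structures optimised at B3LYP-D3(BJ)/def2-SVP; either member's reaction energy is a difference between the separate, relaxed molecules of the two sides: right-hand side less left-hand side.

At M06-2X/def2-TZVP the reaction energy of the trifluoromethyl member is -49.3 kcal/mol and that of the methyl member -45.7 kcal/mol; the trifluoromethyl member's reaction energy is the lower of the two, by 3.6 kcal/mol.

The trifluoromethyl member has a reaction energy of -46.7 kcal/mol at ωB97M-V/def2-TZVP, the methyl member one of -43.3 kcal/mol; the trifluoromethyl member's reaction energy is the lower of the two, by 3.4 kcal/mol.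

Subtracting the trifluoromethyl member's reaction energy from the methyl member's gives the energy of a formal exchange: the methyl member's reaction forwards, the trifluoromethyl member's backwards.

The shifts from M06-2X/def2-TZVP to ωB97M-V/def2-TZVP are +2.6 kcal/mol (the trifluoromethyl member) and +2.4 kcal/mol (the methyl member); the difference reads +3.6 kcal/mol at M06-2X/def2-TZVP and +3.4 kcal/mol at ωB97M-V/def2-TZVP and so changes by 0.2 kcal/mol.

In this class, where 756 pairs of 492 reactions are counted, by size, reaction energies shift by 3.1 kcal/mol in the median and differences change by 0.2 kcal/mol; eight in ten differences change by no more than 0.4 kcal/mol; 420 pairs can be ranked at M06-2X/def2-TZVP, and at ωB97M-V/def2-TZVP the ranking is unchanged in 391, reversed in none and lost, as too close, in 29; this pair is one of the pairs counted for the class.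

For one more pair from the class, take the difference at ωB97M-V/def2-TZVP to be its value at M06-2X/def2-TZVP: within 0.4 kcal/mol of that value eight times out of ten; the lower member stays the lower in 391 of 420 pairs that can be ranked; a difference changes by 0.2 kcal/mol in the median, a reaction energy on its own shifts by 3.1 kcal/mol: at least twice as much; the 0.4 kcal/mol reflects how the differences scatter, not how accurate either level is.

The rule, applied to this pair, misses by 0.2 kcal/mol, within the 0.4 kcal/mol allowed; the trifluoromethyl member stays the lower member, at M06-2X/def2-TZVP and at ωB97M-V/def2-TZVP.

How often such an estimate holds was counted on some computed cases of the class; for further cases it may hold less often.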